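On seeing `c1ccc2cnc([c:4]([O-:3])c2n1)-c1nc(on1)Cc1ccccc1.C[CH2:7][Br:6]>>c1cc(Cc2onc(-c3[c:4]([O:3][CH2:7]C)c4ncccc4cn3)n2)ccc1.[Br-:6]`, the forecaster thought that O3 should be a poor nucleophile for an anion. The step is a halide displacement at carbon by an aryloxide. In the drawn structures O3 carries the negative charge on a fused ring system with two ring nitrogens, and an oxadiazole ring stands on the neighbouring carbon. C7 is the methylene carbon of the bromoethane. O3-C7 forms and C7-Br6 breaks.

How high should the barrier be? The forecaster reasoned that the charge on O3 would spread into the fused rings and that the oxadiazole ring would withdraw further density. The forecaster judged that the anion would be close to bromide in basicity, so it expected only a small driving force. It reasoned that charge spread over so large an anion would have to gather on oxygen again at the transition state, and that this would add to the cost. The forecaster concluded that each of these points would raise the barrier.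

How far apart should the atoms stand at the saddle point? The forecaster reasoned that a weak nucleophile and a small driving force would push the transition state toward the late side. It expected C7-Br6 to be stretched well beyond its length in the reactant. It expected O3-C7 to stay well above its final length.

Now to the height of the barrier. A neural network potential named OrbMol v2 provided the coordinates and energies. Numbers mean gas-phase free energy (298 K, 1 atm, low modes treated after Grimme), measured from the partners' complex, save where noted. In the calculation, this step has a 15.5 kcal/mol barrier. The blind forecast of 21.0 kcal/mol for the barrier ended up 5.5 kcal/mol too high. The barrier belongs to one starting conformer.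

What shape does the calculation find around C7? The saddle point has an angle O3-C7-Br6 of 166° in the transition state.

How far have the bonds changed there? GFN2-xTB gave both the charges and the Wiberg bond orders. The optimised structure carries an O3-C7 bond order of 0.28 at the transition state and a C7-Br6 bond order of 0.52, beside an O3-C4 bond order of 1.38.

And the lengths of the two bonds that form and break? The bromine side shows C7-Br6 measuring 1.98 Å at the path's start and C7-Br6 at 2.49 Å in the transition state. The guess of 2.42 Å for C7-Br6 turned out 0.07 Å too short. On the oxygen side the calculation shows O3-C7 at 1.46 Å at the path's end and O3-C7 at 2.05 Å at the saddle. The guess of 1.95 Å for O3-C7 turned out 0.10 Å too short. The potential mimics ωB97M-V with def2-TZVPD.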